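`N#[C:1][NH:3][C:8](=O)[OH:4]`

What has to change between the drawn structures? O4-C1 forms, while N3-C1 breaks and C8-O4 breaks. That is the whole count of bonds made and lost, and it turns the reactant `N#[C:1][NH:3][C:8](=O)[OH:4]` into two products, `O=[C:8]=[NH:3]` and `N#[C:1][OH:4]`.

What sits around the reacting atoms? C1 is the carbon of the cyano group and is bonded to N3. N3 carries one hydrogen and is bonded to C8. C8 bears a carbonyl oxygen and the hydroxyl oxygen O4. In the reactant C1, N3, C8 and O4 stand in a chain, so a new bond from O4 to C1 closes a ring of four atoms at the saddle point. The hydrogen on O4 and the hydrogen on N3 stay where they are drawn. The cyano group is bonded to nitrogen on one side of the equation and to oxygen on the other.

A sceptic wants distances before any talk of mechanism. How close is O4 to C1 at the saddle point, and how stretched are the two bonds that break? The optimised geometry has 1.54 Å for O4-C1 and 1.54 Å for N3-C1 and 1.90 Å for C8-O4 at the transition state.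

Lengths of different kinds of bond are awkward to set against each other, and a bond order serves here. In what follows, by bond order is meant the Wiberg bond order in the IAO basis, by charge the IAO charge, at B3LYP-D3(BJ)/def2-SVP on the data set's geometries. Of the two bonds that break, which has kept what? The calculation finds that the bond order of C8-O4 at the transition state, 0.35, is smaller than that of N3-C1, 0.74. Counted as a share of each bond's own change, C8-O4 has made 68% of its change in bond order at the transition state, and N3-C1 has made 37% of its change in bond order. On these two bonds, C8-O4 is further along than N3-C1 at the transition state. And the new bond? The calculation gives an O4-C1 bond order of 0.68 at the transition state.

What of the link that stays, between N3 and C8, drawn single in the reactant and double in the product? The calculation gives it an N3-C8 bond order of 1.46 at the transition state.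

Does the saddle point look like one side or the other? On the average of the bond changes, the three forming and breaking bonds have made 55% of their change in bond order on average, and the transition state is central.

Only now do the energies come in, and their convention has to be known: energies are given in electronic energy at B3LYP-D3/TZVP in the gas phase, unless something else is named, and a barrier is counted from the reactant as the data set optimised it on its own. The saddle point and the energies, at B3LYP-D3/TZVP, come from the RGD1 data set, which assigned the saddle point to this reaction with a trained classifier and reports no path followed from it at a DFT level; ours, on the data set's geometries, are the bond orders and charges, at B3LYP-D3(BJ)/def2-SVP.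

How high is the climb through this four-membered ring? The calculation gives a 72.9 kcal/mol barrier in electronic energy at B3LYP-D3/TZVP in the gas phase (above the reactant as the data set optimised it on its own). How do the two sides compare? The calculation gives a reaction energy in electronic energy at B3LYP-D3/TZVP in the gas phase (between the molecules of the two sides, each as the data set optimised it on its own) that comes to 24.2 kcal/mol. And the way back? For that the calculation gives a reverse barrier of 48.7 kcal/mol in electronic energy at B3LYP-D3/TZVP in the gas phase (above the separate products, each as the data set optimised it on its own).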